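Question: for `COC(=O)[C:9]1=[C:8](C2CC2)[CH2:7][S:1](=O)(=O)[CH2:5]1>>COC(=O)[C:9]([C:8](C1CC1)=[CH2:7])=[CH2:5].O=[S:1]=O`, how high is the barrier, how long are the two breaking bonds at the transition state, and what does that transition state look like?

The forecaster thought that the pi system of the ring double bond would shift outward to both ends as the sulfur departed. As drawn, from left to right, this step is a cheletropic loss of sulfur dioxide from a 3-sulfolene to a diene.

The ring as drawn has five members: S1, C5, C9, C8 and C7. C8 carries the cyclopropyl group and C9 the ester group, and the two methylene carbons, C5 and C7, are both bonded to S1. C7-S1 and C5-S1 break, C7-C8 and C9-C5 rise to double bonds, and C8-C9 drops to a single bond.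

The forecaster reasoned that the climb would come from stretching two fairly strong carbon-sulfur sigma bonds before the new pi bonds gave back much energy. The forecaster judged the cyclopropyl group on C8 to be a weak donor with little effect on the barrier. The forecaster expected a barrier a little above that of the unsubstituted parent ring, offset in part by conjugation with the ester group. For the geometry, each carbon-sulfur single bond would have to lengthen greatly before its sigma bond was largely gone. The forecaster judged that the ester group on C9 would delocalize the growing pi density on the C5 side. C5-S1 should therefore be somewhat longer than C7-S1 at the transition state. That transition state was expected to be central, with the diene only partly formed.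

Now the calculation. The saddle point has a single imaginary frequency of 275i cm-1, and along the path the bonds change in one stage.

Take the bond to C7. The calculation starts from C7-S1 measuring 1.83 Å at the reactant end of the path and arrives at C7-S1 measuring 2.16 Å at the transition state. The forecast of 2.35 Å for C7-S1 came out 0.19 Å too long.

The bond to C5 begins at C5-S1 measuring 1.83 Å at the reactant end of the path and reaches C5-S1 measuring 2.50 Å at the transition state. For this distance, the forecast of 2.45 Å for C5-S1 came out 0.05 Å too short, which counts as a hit.

Lengths alone leave open how much of each bond remains, and that calls for bond orders. Bond orders are Wiberg bond orders in the IAO basis and charges are IAO charges, at B3LYP-D3(BJ)/def2-SVP. The two breaking bonds stand at C7-S1 with a bond order of 0.43 at the transition state and C5-S1 with a bond order of 0.25. The three carbon-carbon bonds of the four-carbon chain come to C7-C8 with a bond order of 1.32, C9-C5 with a bond order of 1.45 and C8-C9 with a bond order of 1.33.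

How far have the two breaking bonds come? C7-S1 has covered 46% of the way to its product bond order, and C5-S1 has covered 67% of the way to its product bond order. The two breaking bonds have made 56% of their change in bond order on average, with a synchronicity of 0.81 at the transition state. On the look of the saddle point, the blind forecast that the transition state would be central holds: this is a central transition state.

Both bonds take part in the motion across the saddle point: of the stretching of the two breaking bonds in the imaginary mode, C7-S1 makes up 52%. The charges on the ring atoms can be set side by side at the two points. Sulfur has S1 with a charge of 1.93 e at the reactant end of the path, then S1 with a charge of 1.50 e at the transition state. The methylene carbons show C5 with a charge of -0.44 e at the reactant end of the path, then C5 with a charge of -0.27 e at the transition state, and on the other side C7 with a charge of -0.45 e at the reactant end of the path, then C7 with a charge of -0.36 e at the transition state.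

The height of the climb remains. The level is ωB97M-V/def2-TZVP//B3LYP-D3(BJ)/def2-SVP in the gas phase and the energies are given in electronic energy, unless something else is named; a barrier is counted from the reactant at its lowest located minimum. For the overall change there is a reaction energy of 22.4 kcal/mol in electronic energy between the separate, relaxed molecules of the two sides at ωB97M-V/def2-TZVP//B3LYP-D3(BJ)/def2-SVP in the gas phase. Keeping the structures of the saddle point and of the minima on both sides as B3LYP-D3(BJ)/def2-SVP gave them, the barrier in electronic energy above the reactant at its lowest located minimum in the gas phase is 23.0 kcal/mol at B3LYP-D3(BJ)/def2-SVP, 26.2 kcal/mol at B3LYP-D3(BJ)/6-31G(d), 31.6 kcal/mol at M06-2X/6-311+G(d,p), 33.4 kcal/mol at ωB97X-D/6-311+G(d,p) and 37.7 kcal/mol at ωB97M-V/def2-TZVP. The blind forecast of 35.0 kcal/mol for the barrier in electronic energy above the reactant at its lowest located minimum at ωB97M-V/def2-TZVP//B3LYP-D3(BJ)/def2-SVP in the gas phase came out 2.7 kcal/mol too low.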